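`Cc1cc2ccccc2n1CCNC(=O)c1cc[c:6]([C@H:1]2[CH2:2][CH2:7][CH2:3][N:5](C(=O)OC(C)(C)C)[CH2:4]2)cc1`

We begin at the ring that moves, the path C1-C4-N5-C3-C7-C2, with C2 bonded back to C1, and we draw the whole molecule on the board: `Cc1cc2ccccc2n1CCNC(=O)c1cc[c:6]([C@H:1]2[CH2:2][CH2:7][CH2:3][N:5](C(=O)OC(C)(C)C)[CH2:4]2)cc1`

What happens here is a piperidine ring leaving its chair. N5 carries the tert-butyl carbamate, C1 carries the benzene ring through C6, and from the far end of that benzene ring an amide and a chain lead out to a methylindole. The chair is the one in which C6 on C1 is equatorial. From the chair the ring passes to a twist-boat. The coordinates and energies stem from the neural network potential OrbMol v2.

The forecaster, given only the drawing and the motion, took N5 as nearly planar, with its lone pair delocalised into the carbonyl, and reasoned that this eased the torsional strain around C4-N5 and N5-C3. The cost of leaving the chair therefore looked like that of cyclohexane, or slightly below it. The barrier was placed at a half-chair-like geometry, with neighbouring bonds eclipsing either on the carbon side around C2, C7 and C3 or in the already flattened region at N5. The aryl group was judged to stay pseudo-equatorial in the twist-boat and to add little penalty, apart from some strain against the hydrogens on C4 and C2 and against the carbamate. The carbamate plane was taken as roughly fixed, and the long amide and indole arm as a remote spectator, with folding adding only slight dispersion noise. Finally, the twist-boat was set slightly under the carbocyclic value, as the planar nitrogen partly relieved its residual eclipsing.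

We now put the forecast aside and follow the calculation along the path, point by point. Gas-phase electronic energy is meant, measured from the starting form, unless said otherwise. On the board we write a climb of 7.3 kcal/mol in electronic energy to the saddle point and a barrier of 7.5 kcal/mol in free energy at 298 K, low modes treated after Grimme. The path started from one starting conformer. The guess of 10.5 kcal/mol for the barrier in electronic energy ended up 3.2 kcal/mol too high.

What shape does the ring take on the way? At the top of the barrier the ring's puckering amplitude comes to 0.61 Å; it is 0.57 Å in the chair and 0.76 Å in the twist-boat. And what does N5 do along the path? The total of the bond angles around N5 goes from about 355° in the chair to 360° at the top of the barrier and to about 360° in the twist-boat. The potential was fitted to ωB97M-V/def2-TZVPD.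

Where does the path end? The end lies 4.7 kcal/mol above the start in electronic energy. In free energy at 298 K the end lies at 4.3 kcal/mol against the start. We also note a barrier of 2.6 kcal/mol in electronic energy for the way back. On the end minus the start in electronic energy the forecaster offered 4.8 kcal/mol, which is 0.1 kcal/mol too high. The opposite chair lies beyond this step and was left out.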